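At the reactant end nothing has happened yet, and there are simply two molecules side by side. One is `Br[C:6]#[N+:1][O-:7]`, a linear three-atom unit in which the carbon C6 carries bromine, the nitrogen N1 carries the formal positive charge and the oxygen O7 the formal negative one. The other is `COC(=O)[C:5](Cl)=[CH2:3]`, an acrylate whose alkene has two unlike ends. C3 is a plain methylene end. C5 holds both the chlorine and the methyl ester group.

The product is `COC(=O)[C@@:5]1(Cl)[O:7][N:1]=[C:6](Br)[CH2:3]1`, a five-membered ring as drawn. Reading the atoms across tells what has to happen. C6-C3 forms, and O7-C5 forms. The bond C6-N1 drops to a double bond, and C3-C5 drops to a single bond. C5 ends up as a carbon with four different neighbours: chlorine, the ester group, O7 and C3. At the transition state the reacting atoms form a ring of five atoms.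

That leaves the questions a chemist wants settled. How high is the climb? Where along the path does the top lie? And do the two new bonds close as a pair, or one and then the other?

Two conventions are needed to read what comes next. On the energies, the level is B3LYP-D3(BJ)/def2-SVP in the gas phase and the energies are given in electronic energy, unless something else is named; a barrier is counted from the complex of the two partners. On the bonding, by bond order is meant the Wiberg bond order in the IAO basis, by charge the IAO charge.

Now walk along the path and stop at the top of the hill, keeping an eye on the two gaps that have to close, the carbon-carbon one at the methylene end and the oxygen-carbon one at the chlorinated end. In the calculation, at 25% of the stretch of the path in which the bonds change the electronic energy at B3LYP-D3(BJ)/def2-SVP in the gas phase is 9.9 kcal/mol above the complex of the two partners, with C6-C3 at 2.17 Å (bond order 0.31), O7-C5 at 2.52 Å (0.15). As for where the saddle point itself stands, the transition state lies at 24% of the stretch of the path in which the bonds change.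

The height of the hill is the next thing to pin down. The path's own level gives a barrier in electronic energy above the complex of the two partners at B3LYP-D3(BJ)/def2-SVP in the gas phase that comes to 9.9 kcal/mol. A single-point energy on the same geometries yields a barrier in electronic energy above the complex of the two partners at ωB97M-V/def2-TZVP//B3LYP-D3(BJ)/def2-SVP in the gas phase that comes to 13.3 kcal/mol.

Past the top, the thing to watch is again the pair of gaps, now on the product side of the hill, where the ring is closing around C5. Here the computed path shows that at 76% of the stretch of the path in which the bonds change the electronic energy at B3LYP-D3(BJ)/def2-SVP in the gas phase is 20.7 kcal/mol below the complex of the two partners, with C6-C3 at 1.55 Å (bond order 0.95), O7-C5 at 1.91 Å (0.62).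

What remains is the question of sequence between the two new bonds, and it is answered for the path as a whole: along the path C6-C3 changes before O7-C5.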